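`CC(=O)[N-:4][N+:3](C)=[CH2:5].COC(=O)[CH:6]=[CH2:9]`

Let us start with the bonds. C5-C6 forms and N4-C9 forms, and these two new bonds join `CC(=O)[N-:4][N+:3](C)=[CH2:5]` to `COC(=O)[CH:6]=[CH2:9]`. Follow the labels with me. C5 is the methylene end attached to the positively charged N3, and N4 is the negatively charged nitrogen that carries the acetyl group. On the other molecule, C6 bears the methyl ester group and C9 is the free methylene end. Where does that leave you? C5-N3 drops to a single bond, C6-C9 drops to a single bond, and you hold `COC(=O)[C@@H:6]1[CH2:5][N:3](C)[N:4](C(C)=O)[CH2:9]1`, a ring of five atoms as drawn, made of C5, N3, N4, C9 and C6.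

The saddle point of this step has the exo shape, with the ester partner s-cis. It was optimised, like the minima on both sides of it, at B3LYP-D3(BJ)/def2-SVP in the gas phase. Every other level you are about to meet is a single point on those geometries.

Now you need energies, and that calls for a convention: energies are given in electronic energy at B3LYP-D3(BJ)/def2-SVP in the gas phase, unless something else is named, and a barrier is counted from the separated molecules. How high is the barrier, and what does the ring closure give back? The optimisation's own level yields a barrier in electronic energy above the separated molecules at B3LYP-D3(BJ)/def2-SVP in the gas phase that comes to 0.9 kcal/mol. For the whole step you find a -47.0 kcal/mol reaction energy in electronic energy between the separate, relaxed molecules of the two sides at B3LYP-D3(BJ)/def2-SVP in the gas phase.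

What happens to these two numbers when the level is exchanged? Take the levels by their names, beginning with a change of basis set alone. Here the calculation gives a barrier in electronic energy above the separated molecules at B3LYP-D3(BJ)/6-31G(d)//B3LYP-D3(BJ)/def2-SVP in the gas phase that comes to 1.5 kcal/mol, beside a -46.3 kcal/mol reaction energy in electronic energy between the separate, relaxed molecules of the two sides at B3LYP-D3(BJ)/6-31G(d)//B3LYP-D3(BJ)/def2-SVP in the gas phase. As for the shift, set against B3LYP-D3(BJ)/def2-SVP, B3LYP-D3(BJ)/6-31G(d)//B3LYP-D3(BJ)/def2-SVP moves the barrier, counted from the separated molecules, by 0.6 kcal/mol, which counts as about the same, both in electronic energy in the gas phase.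

Next, keep that basis set and leave out the dispersion correction. You then read a barrier in electronic energy above the separated molecules at B3LYP/6-31G(d)//B3LYP-D3(BJ)/def2-SVP in the gas phase that comes to 10.1 kcal/mol, along with a -38.0 kcal/mol reaction energy in electronic energy between the separate, relaxed molecules of the two sides at B3LYP/6-31G(d)//B3LYP-D3(BJ)/def2-SVP in the gas phase. Set against B3LYP-D3(BJ)/def2-SVP, B3LYP/6-31G(d)//B3LYP-D3(BJ)/def2-SVP raises the barrier, counted from the separated molecules, by 9.2 kcal/mol, both in electronic energy in the gas phase.

One level remains, with another functional and another basis set. What does it make of the same step? The single points come out with a barrier in electronic energy above the separated molecules at ωB97X-D/def2-TZVP//B3LYP-D3(BJ)/def2-SVP in the gas phase that comes to 6.9 kcal/mol, and with a -47.7 kcal/mol reaction energy in electronic energy between the separate, relaxed molecules of the two sides at ωB97X-D/def2-TZVP//B3LYP-D3(BJ)/def2-SVP in the gas phase. Set against B3LYP-D3(BJ)/def2-SVP, ωB97X-D/def2-TZVP//B3LYP-D3(BJ)/def2-SVP raises the barrier, counted from the separated molecules, by 6.0 kcal/mol, both in electronic energy in the gas phase.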